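Start with what hangs on the reacting atoms in `CCC[C:5]#[N+:3][S-:4].C[C:9]#[C:6]C=O>>CCC[c:5]1[n:3][s:4][c:9](C)[c:6]1C=O`. On the left, C5 carries a propyl chain. On the right, C9 carries a methyl group and C6 carries a formyl group. The step drawn here, read from left to right, is a 1,3-dipolar cycloaddition of a nitrile sulfide to an alkyne.

The nitrile sulfide `CCC[C:5]#[N+:3][S-:4]` reacts through a three-atom unit, C5, N3 and S4 in that sequence. C5 is triple-bonded to N3, N3 has the formal positive charge, and S4 is terminal, bonded to N3 alone, with the formal negative charge. The alkyne `C[C:9]#[C:6]C=O` reacts through its C6-C9 triple bond. Neither alkyne carbon has a hydrogen on it: each has one carbon substituent, the formyl carbon on C6 and the methyl carbon on C9. The two alkyne carbons carry different groups, so the drawing fixes one pairing of ends.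

That pairing is this: two bonds form, one at each end of the three-atom unit. C5-C6 is a new bond between the propyl-bearing carbon and the formyl-bearing carbon. S4-C9 is a new bond between the terminal sulfur and the methyl-bearing carbon. Nothing is drawn as breaking. In a Kekulé drawing of the product, C5-N3 drops to a double bond, and C6-C9 drops to a double bond as well. The formal charges are gone from the drawing too.

The product `CCC[c:5]1[n:3][s:4][c:9](C)[c:6]1C=O` has a new five-membered ring made of C5, N3, S4, C9 and C6. C5 now bears the propyl chain as a ring substituent, C6 the formyl group and C9 the methyl group, and S4 is bonded to both N3 and C9.

Both barriers count from the separated molecules, at B3LYP-D3(BJ)/def2-SVP, with geometries and harmonic frequencies of that level, as ideal gases at 298.15 K and 1 atm each; in this class two molecules meet at the saddle point. The Gibbs free energy of activation is the electronic barrier plus the changes in zero-point energy and thermal enthalpy, plus the entropy term, which is minus the temperature times the change in entropy. The barrier goes from 2.2 kcal/mol in electronic energy to 16.3 kcal/mol in free energy: by +14.1 kcal/mol. The entropy term alone comes to +13.7 kcal/mol: at the saddle point two molecules move as one unit, and free motion has turned into vibration. Over 337 counted reactions of the class: a median of +12.0 kcal/mol, +10.6 kcal/mol to +13.8 kcal/mol for four in five; here it lies over that range. What to try on a further reaction of the class: add 12.0 kcal/mol, allow a margin of 1.8 kcal/mol; at least four cases in five stayed inside that. Here: 2.2 kcal/mol plus 12.0 kcal/mol makes 14.2 kcal/mol, against 16.3 kcal/mol computed: 2.1 kcal/mol apart, outside the margin.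

How often such an estimate holds was counted on some computed cases of the class; for further cases it may hold less often.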